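`C[C:4]1=[C:2](C)N[C@H:5](C)[C:6]1=O`

A: Start with the bonds. C5-C2 forms and C5-C6 breaks. The reactant is `C[C:2]1=[C:4](C)[C:6](=O)[C@@H:5](C)N1`, a ring of five atoms that holds the nitrogen, C2, C4, C6 and C5.

B: Then C5 leaves the carbonyl carbon and attaches to C2. What becomes of the nitrogen?

A: It stays bonded to both C5 and C2, so a ring of three atoms closes in the product `CC(=C=O)[C@@]1(C)N[C@@H]1C`. With labels the whole step is `C[C:4]1=[C:2](C)N[C@H:5](C)[C:6]1=O>>C[C:4](=[C:6]=O)[C@@:2]1(C)N[C@@H:5]1C`.

B: And the other two carbons?

A: C2-C4 drops to a single bond. C6-C4 rises to a double bond, and C6 keeps its oxygen, so C4, C6 and the oxygen carry two double bonds in a row.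

B: Which atoms take part at the saddle point?

A: C2, C4, C6 and C5; the reacting atoms form a ring of four atoms there.

B: Where were the saddle point and the minima on both sides optimised?

A: At B3LYP-D3(BJ)/def2-SVP. The other levels are single points on those structures.

B: Then the open questions. How high is the barrier, and how does the number differ when the level is changed? Give me the convention before any energy.

A: Throughout, the level is B3LYP-D3(BJ)/def2-SVP in the gas phase and the energies are given in electronic energy, unless something else is named; a barrier is counted from the minimum at the reactant end of the path.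

B: Take the level with the same basis set as the next one.

A: For this saddle point, in electronic energy in the gas phase, the change from B3LYP-D3(BJ)/def2-SVP to B3LYP/def2-SVP//B3LYP-D3(BJ)/def2-SVP moves the barrier, counted from the minimum at the reactant end of the path, by 0.0 kcal/mol, which counts as about the same.

B: And the remaining level?

A: There, in electronic energy in the gas phase, the change from B3LYP-D3(BJ)/def2-SVP to M06-2X/def2-TZVP//B3LYP-D3(BJ)/def2-SVP lowers the barrier, counted from the minimum at the reactant end of the path, by 1.3 kcal/mol.

B: Now the barriers themselves.

A: For the migration of C5, the barrier in electronic energy above the minimum at the reactant end of the path in the gas phase, always with the saddle point and the minima on both sides as optimised at B3LYP-D3(BJ)/def2-SVP, comes to 90.0 kcal/mol at B3LYP-D3(BJ)/def2-SVP, 90.1 kcal/mol at B3LYP/def2-SVP and 88.8 kcal/mol at M06-2X/def2-TZVP.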